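Student: How does `O=[C:3]=[C:4](F)F.FC(F)C[C:6]#[CH:5]>>O=[C:3]1[C:4](F)(F)[CH:5]=[C:6]1CC(F)F` go, and which of its bonds should I keep my eye on?

Tutor: Let us begin with the bonds that have to be made, and read them off the labels. C4-C5 forms: it joins C4, the ketene carbon that carries both fluorines, to C5, the alkyne carbon that carries the hydrogen. C3-C6 forms too: it joins C3, the ketene carbon that carries the oxygen, to C6, the alkyne carbon that carries the difluoroethyl group. No atom is lost: everything in the two reactants stands in the drawn product. The drawing also differs at C4-C3 and C6-C5. C4-C3 is drawn double in the ketene and single in the ring, so it drops to a single bond. C6-C5 is drawn triple in the alkyne and double in the ring. The oxygen stays on C3 as a carbonyl group, and the difluoroethyl group stays on C6 as a side chain. The ring of the drawn product has four carbon atoms.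

The step drawn here, read from left to right, is a [2+2] cycloaddition of a ketene with an alkyne to a cyclobutenone.

The bonds to follow join C3, C4, C5 and C6. To walk from the left side of the drawing to the right, you need two conventions for what comes next. The level is B3LYP-D3(BJ)/def2-SVP in the gas phase, the energies are given in electronic energy and a barrier is counted from the complex of the two partners, unless something else is named. By bond order is meant the Wiberg bond order in the IAO basis, by charge the IAO charge.

Where does the transition state lie? The transition state lies at 19% of the stretch of the path in which the bonds change. Early or late is judged here by the bond orders: on average the two forming bonds have come 23% of their way at the transition state (early under 40%, late over 60%), which makes it early; the place on the way, in per cent of the stretch, is a second measure. The climb to it is a barrier of 10.0 kcal/mol above the complex of the two partners, in electronic energy at B3LYP-D3(BJ)/def2-SVP in the gas phase. Beside it stands a barrier of 12.6 kcal/mol above the complex of the two partners, in electronic energy at ωB97M-V/def2-TZVP//B3LYP-D3(BJ)/def2-SVP in the gas phase.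

Do the two new bonds change together or one after the other? Along the path C3-C6 changes before C4-C5. Along the path the bonds change in one stage. C3-C6 reaches half of its change at 23% of the stretch of the path in which the bonds change, and C4-C5 reaches half of its change at 63% of that stretch.

The two pairs of atoms to follow are C3 with C6 and C4 with C5. How far apart do they stand a step beyond the transition state? At 25% of the stretch of the path in which the bonds change, the electronic energy at B3LYP-D3(BJ)/def2-SVP in the gas phase is 8.7 kcal/mol above the complex of the two partners, with C4-C5 at 2.69 Å (bond order 0.20), C3-C6 at 1.72 Å (0.59).

And how do those two pairs stand near the close of that stretch? At 98% of that stretch the energy is -32.8 kcal/mol, with C4-C5 at 1.63 Å (bond order 0.90), C3-C6 at 1.49 Å (0.96). At 98% of that stretch the path is not yet at its end: the energy there lies 35.5 kcal/mol above the minimum at the product end of the path. The calculation gives a reaction energy that comes to -68.3 kcal/mol between the minima at the two ends of the path, in electronic energy at B3LYP-D3(BJ)/def2-SVP in the gas phase.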